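`COC(=O)[CH:7]=[N+:4]=[N-:6].C[C:9](C1CC1)=[S:1]`

Start with what has to be made: two new bonds, C7-S1 and N6-C9, and you can read both off the reaction as drawn, `COC(=O)[CH:7]=[N+:4]=[N-:6].C[C:9](C1CC1)=[S:1]>>COC(=O)[C@@H:7]1[N:4]=[N:6][C@@:9](C)(C2CC2)[S:1]1`. The step drawn here, read from left to right, is a 1,3-dipolar cycloaddition of a diazo compound to a thiocarbonyl group.

Now go through the molecules atom by atom with me. In the diazo compound, `COC(=O)[CH:7]=[N+:4]=[N-:6]`, C7 carries a hydrogen and the methyl ester group, and it is bonded to N4, the central nitrogen, which bears the formal positive charge. N6 is the terminal nitrogen, with the formal negative charge. In the other molecule, `C[C:9](C1CC1)=[S:1]`, C9 carries a methyl group and a cyclopropyl ring, and S1 is joined to it by a double bond.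

Now look at the drawing of the product, `COC(=O)[C@@H:7]1[N:4]=[N:6][C@@:9](C)(C2CC2)[S:1]1`. You will find S1 bonded to C7 and N6 bonded to C9. C7-N4 drops to a single bond. S1-C9 drops to a single bond. Both formal charges are gone from the drawing. The ring closed here has five atoms: C7, N4, N6, C9 and S1. C7 now has four different neighbours, and so has C9. The cyclopropyl ring and the ester group come through as they are drawn on the left.

Several things are open, and we take each one where the path reaches it. So let us walk along the path from the reactant end. For the numbers on that walk, energies are given in electronic energy at B3LYP-D3(BJ)/def2-SVP in the gas phase, unless something else is named, and a barrier is counted from the complex of the two partners. Bond orders are Wiberg bond orders in the IAO basis.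

Keep your eye on C7-S1 and N6-C9 in the calculated path: 3% into the stretch of the path in which the bonds change, the electronic energy at B3LYP-D3(BJ)/def2-SVP in the gas phase stands at 8.2 kcal/mol above the complex of the two partners; C7-S1 is 2.85 Å long (bond order 0.05), N6-C9 is 2.62 Å long (0.06).

Where does the transition state lie? The transition state lies at 47% of the stretch of the path in which the bonds change.

How high does it stand? The calculation finds a barrier in electronic energy above the complex of the two partners at B3LYP-D3(BJ)/def2-SVP in the gas phase that comes to 17.3 kcal/mol. Beside it stands a barrier in electronic energy above the complex of the two partners at ωB97M-V/def2-TZVP//B3LYP-D3(BJ)/def2-SVP in the gas phase that comes to 18.6 kcal/mol.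

How far have the two new bonds come at the transition state? The two forming bonds have made 37% of their change in bond order at the transition state, on average: by that measure (under 40% early, over 60% late) it is early; where it lies on the way, in per cent of the stretch, is another measure.

Do C7-S1 and N6-C9 change together or one after the other? Along the path C7-S1 and N6-C9 change together. Taking each bond by itself, C7-S1 is half changed at 56% of the stretch of the path in which the bonds change, and N6-C9 is half changed at 56% of that stretch.

How do N6-C9 and C7-S1 stand against each other at the transition state? N6-C9 and C7-S1 are about equally far along at the transition state. Along the path the bonds change in one stage.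

Now take C7-S1 and N6-C9 once more: 100% into the stretch of the path in which the bonds change, the electronic energy at B3LYP-D3(BJ)/def2-SVP in the gas phase stands at 6.4 kcal/mol below the complex of the two partners; C7-S1 is 1.92 Å long (bond order 0.91), N6-C9 is 1.53 Å long (0.93).

At 100% of that stretch the path is not yet at its end: the energy there lies 3.4 kcal/mol above the minimum at the product end of the path. The step as computed has a reaction energy of -9.8 kcal/mol in electronic energy between the minima at the two ends of the path at B3LYP-D3(BJ)/def2-SVP in the gas phase. This step's reaction energy is better taken from ωB97M-V/def2-TZVP, which on the same geometries gives -18.0 kcal/mol.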